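`C[C@:1]1(C2CCC2)[CH2:6][C:5](=O)[O:9]1`

What has to be made and broken at C6-C5, C1-O9, C6-C1 and O9-C5 in `C[C@:1]1(C2CCC2)[CH2:6][C:5](=O)[O:9]1>>C[C:1](C1CCC1)=[CH2:6].O=[C:5]=[O:9]`?

The step drawn here, read from left to right, is a loss of carbon dioxide from a beta-lactone ([2+2] cycloreversion to an alkene).

What is the starting molecule? It is the beta-lactone `C[C@:1]1(C2CCC2)[CH2:6][C:5](=O)[O:9]1`. Its lactone ring has four members: three carbons and one oxygen. C5 is the carbonyl carbon of that ring, and O9 is the ring oxygen bonded to it. C6 is a methylene carbon bonded to C5 and to C1, and C1 is the carbon bonded to O9. The molecule carries no formal charge, and neither product does.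

What happens to the ring? C6-C5 breaks, and C1-O9 breaks. These are two opposite sides of the ring, and no bond forms between atoms that were apart. C6-C1 rises to a double bond, and O9-C5 rises to a double bond. One molecule gives two, and nothing is added from outside.

What are the two products? One is the alkene `C[C:1](C1CCC1)=[CH2:6]`, which holds C1 and C6. The other is carbon dioxide, `O=[C:5]=[O:9]`, which holds C5, O9 and the former carbonyl oxygen.

What does each reacting atom bear? C1 has four neighbours in the reactant: the methyl carbon, a carbon of the cyclobutyl group, C6 and O9. It carries no hydrogen and is drawn as a stereocentre. In the alkene it has three neighbours and is no stereocentre, and the methyl and cyclobutyl groups both stay on it. C6 bears two hydrogens on both sides of the arrow, and in the alkene it is a methylene end. C5 bears no hydrogen and no carbon substituent beyond C6. Its neighbours are C6, O9 and the carbonyl oxygen in the reactant, and the two oxygens alone in carbon dioxide. O9 bears nothing beyond its two ring neighbours.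

What stays untouched? The cyclobutane ring and the methyl group keep all their bonds as drawn, and the carbonyl oxygen stays on C5.

At B3LYP-D3(BJ)/def2-SVP in the gas phase: electronic energies, counted from the minimum at the reactant end of the path; a bond's progress is the share made of its change in Wiberg bond order between the path's two ends.

The step has a barrier of 31.7 kcal/mol and a reaction energy of -9.8 kcal/mol.

The saddle point in numbers: C6-C5 1.74 Å (bond order 0.61) and C1-O9 2.24 Å (bond order 0.15).

At the saddle point the two breaking bonds have come 59% of their way on the mean; its class, 142 steps computed alike, has a median of 59%, with eight of ten from 57% to 60%: this step lies at that median.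

These steps split at their median reaction energy, -14.7 kcal/mol: the more downhill half has its saddle points at a median of 59%, the other half at 59%: in this class the two halves do not part clearly; this step is of the less downhill half.

Three classes computed alike, in the order of their median reaction energies, each with that median and with the median of how far the bonds have come at its saddle points: a 1,3-dipolar cycloaddition of a nitrile imine to an alkyne, 149 steps: -107.9 kcal/mol, 15%; this step's class, 142 steps: -14.7 kcal/mol, 59%; a [1,5]-sigmatropic hydrogen shift, 508 steps: -3.4 kcal/mol, 49%.

Over the steps of this step's class the bond in C6-C5's place is the further along at the saddle point in 0 of every 100, the one in C1-O9's place in 98; in 2 the two are level or no call can be made; in this step C1-O9 is the further along.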